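`O=[N+]([O-])[C:1]1=[C:6](C(F)(F)F)[C@@H:2]2[CH:3]=[CH:7][C@@:9]1(Cl)[CH2:11][CH2:8]2`

C9-C11 and C2-C8 are the two bonds that have to break, and no bond has to be made between atoms that are unbonded on the left, in `O=[N+]([O-])[C:1]1=[C:6](C(F)(F)F)[C@@H:2]2[CH:3]=[CH:7][C@@:9]1(Cl)[CH2:11][CH2:8]2>>O=[N+]([O-])[c:1]1[c:9](Cl)[cH:7][cH:3][cH:2][c:6]1C(F)(F)F.[CH2:8]=[CH2:11]`. As drawn, from left to right, this step is a retro-Diels-Alder loss of an alkene from a bicyclooctadiene to an arene. The left side is a single bicyclic molecule in which three bridges span the bridgehead carbons C2 and C9. One bridge is the double bond between C1 and C6, a second is the double bond between C3 and C7, and the third is the saturated pair of methylene carbons C8 and C11. The neighbours of C2 are C6, C3, C8 and a hydrogen; those of C9 are C1, C7, C11 and a chlorine atom. C1 carries a nitro group, drawn with a formal positive charge on nitrogen and a formal negative charge on one oxygen, and C6 carries a trifluoromethyl group. The right side holds two molecules. One is ethene, built from C8 and C11, and C8-C11 rises to a double bond. The other is a benzene ring, whose atoms run C1, C9, C7, C3, C2, C6; three adjacent ring carbons, C9, C1 and C6, bear the substituents, while C7, C3 and C2 each bear a hydrogen. C9-C1, C9-C7, C3-C2 and C2-C6, drawn single on the left, are arene ring bonds on the right, and the same drawing applies to C7-C3 and C6-C1, which are drawn double on the left. The energies are electronic, in the gas phase; the two levels differ in how the energy is computed, not in the structures: the geometries are those of B3LYP-D3(BJ)/def2-SVP; each reaction energy is taken between the separate, relaxed molecules of the two sides. The reaction energy of this step is 2.8 kcal/mol at B3LYP-D3(BJ)/def2-SVP, -3.5 kcal/mol at B3LYP-D3(BJ)/def2-TZVP; that is a shift of -6.3 kcal/mol; so the reaction energy changes sign with the level. In this class, with 174 steps counted, shifts run from -6.5 kcal/mol to -5.8 kcal/mol in eight cases of ten, with a median of -6.1 kcal/mol; this step is among those counted and lies inside that span. With a further step of this class in hand, its reaction energy at B3LYP-D3(BJ)/def2-SVP less 6.1 kcal/mol stands for the one at B3LYP-D3(BJ)/def2-TZVP; 0.4 kcal/mol is the margin, that span's farthest reach from its median; such a margin covers the move from one level to the other and says nothing of the error left at the second. On this step: 2.8 kcal/mol less 6.1 kcal/mol gives -3.3 kcal/mol; the value computed at B3LYP-D3(BJ)/def2-TZVP is -3.5 kcal/mol, a gap of 0.2 kcal/mol, inside the margin; taken over unchanged, the value at B3LYP-D3(BJ)/def2-SVP would lie 6.3 kcal/mol from the one at B3LYP-D3(BJ)/def2-TZVP. B3LYP-D3(BJ)/def2-TZVP puts this step's reaction energy too low: on the same geometries ωB97M-V/def2-TZVP gives +6.6 kcal/mol. In electronic energy the step is therefore uphill, not downhill.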